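`CC(=O)N[C@H]1C[C@@H:3]2[CH:4]=[CH:7][C@H:1]1[N:9]=[N:2]2`

Are C3-N2 and N9-C1 the bonds to break in `CC(=O)N[C@H]1C[C@@H:3]2[CH:4]=[CH:7][C@H:1]1[N:9]=[N:2]2>>CC(=O)N[C@H]1C[CH:3]=[CH:4][CH:7]=[CH:1]1.[N:2]#[N:9]`? As drawn, from left to right, this step is a retro-Diels-Alder loss of dinitrogen from the bicyclic adduct of an azine and an alkene. Yes: you break C3-N2 and N9-C1, and no new link joins two atoms that were apart.

What do you start from? The reactant is a bicycle: a six-membered carbon ring spanned by a bridge of two nitrogen atoms joined by a double bond. That carbon ring also holds one carbon-carbon double bond and a methylene group, and the ring carbon next to the methylene carries an acetylamino group. C1 and C3 are the two bridgehead atoms, and each bears one hydrogen. C1 holds N9 and has the acetylamino-bearing carbon as its neighbour; C3 holds N2 and has the methylene as its neighbour. C4 and C7 are the two carbons of the double bond between them.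

What do you end with? Two molecules stand on the right. One is a six-membered carbon ring with two double bonds. The other is dinitrogen, made of N2 and N9, and N2-N9 rises to a triple bond. In the carbon ring, C3-C4 rises to a double bond, C1-C7 rises to a double bond, and C7-C4 drops to a single bond.

Only the level of the energy changes: the geometries are those of B3LYP-D3(BJ)/def2-SVP; by reaction energy is meant the difference between the separate, relaxed molecules of the two sides; all energies are electronic energies in the gas phase. This step's reaction energy is -39.9 kcal/mol at M06-2X/def2-TZVP and -38.2 kcal/mol at ωB97M-V/def2-TZVP, a shift of +1.7 kcal/mol. Among the 538 steps counted for this class, the median shift is +2.1 kcal/mol, with eight of ten between +1.8 kcal/mol and +2.5 kcal/mol; this step is among those counted and lies under that span. Given a further step of the class, its reaction energy at M06-2X/def2-TZVP plus 2.1 kcal/mol stands for the one at ωB97M-V/def2-TZVP, with a margin of 0.4 kcal/mol, as far as that span reaches from the median; what the margin covers is the shift's spread among the counted steps, not the error of either level. Applied to this step, the rule turns -39.9 kcal/mol into -37.8 kcal/mol (plus 2.1 kcal/mol), against -38.2 kcal/mol at ωB97M-V/def2-TZVP, a gap of 0.4 kcal/mol, inside the margin; a step beyond the span's end nearer the median can still lie inside the margin, which is the span's longer side.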